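Start with what you can read off the drawing, the groups on and next to the reacting atoms: `C[Si:1](C)(C)[C@H:9]1[CH:4]=[CH:5][CH:2]=[C:6]1c1ccco1>>C[Si:1](C)(C)[C@@H:4]1[CH:9]=[C:6](c2ccco2)[CH:2]=[CH:5]1`. The step drawn here, read from left to right, is a [1,5]-sigmatropic shift of a silyl group around a cyclopentadiene ring.

What is the reactant? It is a cyclopentadiene, a five-membered carbon ring with the atoms C9, C4, C5, C2 and C6 in that order around it. Which atom carries the silicon? C9, the one saturated ring carbon, bears a hydrogen and the trimethylsilyl group, whose silicon is Si1. C9 is also a stereocentre as drawn. Its two ring neighbours differ. C4 bears a hydrogen. C6 bears a furyl group, joined through the furan carbon next to the ring oxygen. The two ring double bonds stand at C4-C5 and C2-C6, and C5-C2 is the single bond between them.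

What has to change? Si1-C9 breaks and Si1-C4 forms. The silyl group therefore ends up on the ring neighbour that bears a hydrogen, and the furyl-bearing C6 keeps its group. Around the ring, C4-C5 drops to a single bond and C2-C6 drops to a single bond, while C9-C6 rises to a double bond and C5-C2 rises to a double bond.

And what is new in the product, `C[Si:1](C)(C)[C@H:4]1[CH:5]=[CH:2][C:6](c2ccco2)=[CH:9]1`? It is again a cyclopentadiene, but now C4 is the saturated stereocentre, bearing the trimethylsilyl group and its hydrogen. C9, with its hydrogen, now stands in the ring between the silyl-bearing C4 and the furyl-bearing C6.

Electronic energies in the gas phase, barriers from the reactant at its lowest located minimum; both levels on geometries from B3LYP-D3(BJ)/def2-SVP. This step's barrier is 13.0 kcal/mol at M06-2X/def2-TZVP and 13.8 kcal/mol at ωB97M-V/def2-TZVP: it moves by +0.8 kcal/mol. Of its class 212 steps are computed alike: for them that move has a median of +1.0 kcal/mol, and eight of ten lie between +0.7 kcal/mol and +1.1 kcal/mol: this step lies inside that span. What to allow for on a next step of this class computed alike: 0.3 kcal/mol around the barrier at M06-2X/def2-TZVP with the class's median added, as in eight of ten or more of these steps. Held against this step: the sum, 14.0 kcal/mol, lies 0.2 kcal/mol from the barrier at ωB97M-V/def2-TZVP, 13.8 kcal/mol: inside the allowance.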